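Start with what sits on the reacting atoms in `C[C:5](C)=[N:4][C@@:9](C)(O)[NH2:3]`. C5 is an imine carbon with two methyl groups, doubly bonded to N4. N4 is singly bonded to C9, and C9 carries a methyl group, a hydroxyl group and the amino nitrogen N3. In the product `C[C:5](C)(/[N:4]=[C:9](/C)O)[NH2:3]` the amino group has moved over to C5. C5-N3 forms and C9-N3 breaks. C5-N4 drops to a single bond, and C9-N4 rises to a double bond. The four reacting atoms, N3, C5, N4 and C9, form a ring of four atoms at the transition state.

From the structures alone, the forecaster reasoned that the lone pair on N3 would attack C5 and push the double-bond electrons onto N4. It reasoned that only then would N4 push back toward C9 and expel N3. The hydroxyl oxygen on C9 was expected to help that departure. The forecaster concluded that bond making would come before bond breaking, so that the path would show an addition stage and then an elimination stage with no true intermediate between them. The transition state was expected to be central between the two limiting structures. The forecaster thought that a shift through such a tight ring would be costly, and it guessed a barrier on that reasoning.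

Now to walk the path from the reactant end. Two conventions are needed at this point: bond orders are Wiberg bond orders in the IAO basis, and what follows is electronic energy at B3LYP-D3(BJ)/def2-SVP in the gas phase wherever nothing else is named, with each barrier counted from the minimum at the reactant end of the path.

The thing to look at where the bond changes begin is how N3 stands between its two carbons: at 2% of the stretch of the path in which the bonds change the electronic energy at B3LYP-D3(BJ)/def2-SVP in the gas phase is 34.8 kcal/mol above the minimum at the reactant end of the path, with C5-N3 at 2.29 Å (bond order 0.08), C9-N3 at 1.50 Å (0.95).

Next comes the top of the path. For the amino shift the calculation finds a barrier in electronic energy above the minimum at the reactant end of the path at B3LYP-D3(BJ)/def2-SVP in the gas phase that comes to 49.8 kcal/mol. A second level on the same geometry gives a barrier in electronic energy above the minimum at the reactant end of the path at ωB97M-V/def2-TZVP//B3LYP-D3(BJ)/def2-SVP in the gas phase that comes to 49.3 kcal/mol. On the height of the climb, the blind forecast of 32.0 kcal/mol for the barrier in electronic energy above the minimum at the reactant end of the path at B3LYP-D3(BJ)/def2-SVP in the gas phase came out 17.8 kcal/mol too low.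

Where along the bond changes does this top lie? The transition state lies at 32% of the stretch of the path in which the bonds change. As for its character, the blind forecast that the transition state would be central does not hold: judged by how far the bond changes have come, the transition state is early.

What do the two bonds to N3 look like there? At the transition state, C5-N3 is further along than C9-N3. The halfway marks of the two bonds locate them on the path: C5-N3 reaches half of its change at 30% of the stretch of the path in which the bonds change, while C9-N3 reaches half of its change at 76% of that stretch. Turning to the sequence: the blind forecast that C5-N3 would change before C9-N3 along the path holds: along the path C9-N3 lags behind C5-N3.

The forecast that the path would run in two stages holds: the path runs in two stages through a single transition state, with no minimum between them.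

What remains is to see where N3 stands once the bond changes are done, again by its distances to C5 and C9: at 100% of the stretch of the path in which the bonds change the electronic energy at B3LYP-D3(BJ)/def2-SVP in the gas phase is 35.2 kcal/mol above the minimum at the reactant end of the path, with C5-N3 at 1.51 Å (bond order 0.95), C9-N3 at 2.22 Å (0.10).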